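`CO[B:7](OC)[CH2:5]/[CH:3]=[CH:6]\C.FC[CH:4]=[O:1]`

Which bonds does this step change, and what stands at its reacting atoms as drawn? Two methoxy groups sit on boron B7 of `CO[B:7](OC)[CH2:5]/[CH:3]=[CH:6]\C`, and B7 is bonded to the methylene carbon C5, which is joined to C3; the double bond C3-C6 carries a methyl group on C6, cis to C5 as drawn. The other reactant, `FC[CH:4]=[O:1]`, is fluoroacetaldehyde: its aldehyde carbon C4 bears one hydrogen and a fluoromethyl group and is double-bonded to O1. The product side holds one molecule, `CO[B:7](OC)[O:1][C@H:4](CF)[C@H:6](C)[CH:3]=[CH2:5]`. The step drawn here, read from left to right, is an allylboration of an aldehyde. In the product, C6-C4 is a new carbon-carbon bond and B7-O1 a new boron-oxygen bond, while C5-B7 is gone. B7 is bonded to three oxygen atoms, O1 among them, and to no carbon. O1-C4 drops to a single bond. C6-C3 drops to a single bond and C3-C5 rises to a double bond, which makes a terminal vinyl group on C6, with C5 as its methylene end. C6 bears the methyl group, a hydrogen, C3 and C4; C4 bears the fluoromethyl group, a hydrogen, O1 and C6. Both are stereocentres, each drawn with a set configuration. Only the level of the energy changes: the geometries are those of B3LYP-D3(BJ)/def2-SVP; each reaction energy is taken between the separate, relaxed molecules of the two sides; the energies are electronic, in the gas phase. From M06-2X/def2-TZVP to ωB97M-V/def2-TZVP this step's reaction energy goes from -49.4 kcal/mol to -46.5 kcal/mol; the shift is +2.9 kcal/mol. In this class, with 98 steps counted, the shift has its median at +2.6 kcal/mol; +2.1 kcal/mol to +3.1 kcal/mol holds eight of ten; this step is among those counted and lies inside that span. With a further step of this class in hand, the estimate of the reaction energy at ωB97M-V/def2-TZVP is the value at M06-2X/def2-TZVP plus 2.6 kcal/mol, give or take 0.5 kcal/mol, as far as that span reaches from the median; what the margin covers is the shift's spread among the counted steps, not the error of either level. On this step: -49.4 kcal/mol plus 2.6 kcal/mol gives -46.8 kcal/mol, against -46.5 kcal/mol at ωB97M-V/def2-TZVP; the difference, 0.3 kcal/mol, is inside the margin.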